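What the forecaster could see in this case was the drawn structures, the bonds that change, the level of theory and the medium; what it could not see was any number from the calculation. The step as drawn is `O=[C:8]1[C@H:4]2C[C@H](c3ccco3)[C@H:9]([CH:3]=[CH:6]2)[O:7]1>>O=[C:8]=[O:7].c1coc([C@H]2C[CH:4]=[CH:6][CH:3]=[CH:9]2)c1`. The step drawn here, read from left to right, is a retro-Diels-Alder loss of carbon dioxide from the bicyclic adduct of a 2-pyrone and an alkene.

The reactant is a bicyclic lactone. The carbonyl carbon C8 is bonded to C4 and to the ring oxygen O7, and O7 is bonded to C9, so a two-atom bridge spans C4 and C9. A second bridge between the same two carbons runs through C6 and C3, which share a double bond. The third bridge consists of two saturated carbons, a methylene group and a carbon that bears the furan ring. Two bonds break, C4-C8 and C9-O7. C4-C6 and C3-C9 each rise to a double bond, C6-C3 drops to a single bond, and O7-C8 rises to a double bond in the linear carbon dioxide. What remains is a six-membered carbocycle with two double bonds and the furan ring still attached. None of this fixes the height of the barrier or the lengths of the breaking bonds at the transition state.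

From the structures one would expect the two breaking bonds to differ. The forecaster judged the carbon-oxygen bond to be the weaker and the more polar of the two. Stretching it first should move electron density onto the departing fragment, and positive character at C9 should spread over the allylic unit that reaches to C6. Stretching C4-C8 first would leave a carbanion-like allyl fragment and a cation on C8, and the forecaster judged that outcome less favorable. The forecaster concluded that both bonds would be stretched at the transition state, with C9-O7 the longer. The forecaster assumed that loss of carbon dioxide from a lactone of this type would need heating. It reasoned that a stable linear product and a conjugated diene would make the step strongly exothermic. The forecaster concluded that the transition state would be central. It guessed one figure for the barrier and one for each breaking bond.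

The calculation allows these items to be taken in turn, beginning with the energy. Unless something else is named, barriers are counted from the minimum at the reactant end of the path and given in enthalpy, in the gas phase, at ωB97M-V/def2-TZVP//B3LYP-D3(BJ)/def2-SVP. The saddle point between the two ends of the path has a single imaginary frequency of 490i cm-1. For the climb to it, the calculation gives a barrier of 37.7 kcal/mol at ωB97M-V/def2-TZVP//B3LYP-D3(BJ)/def2-SVP in the gas phase, in enthalpy, above the minimum at the reactant end of the path. The blind forecast of 33.0 kcal/mol for the barrier in enthalpy above the minimum at the reactant end of the path at ωB97M-V/def2-TZVP//B3LYP-D3(BJ)/def2-SVP in the gas phase lies 4.7 kcal/mol under the calculated value.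

The geometry comes next. The optimised structures have C4-C8 at 1.53 Å at the reactant end of the path and C4-C8 at 1.78 Å at the transition state. The forecast of 2.05 Å for C4-C8 is 0.27 Å longer than the calculated value. For the other breaking bond they have C9-O7 at 1.45 Å at the reactant end of the path and C9-O7 at 2.21 Å at the transition state. The forecast of 2.25 Å for C9-O7 is 0.04 Å longer than the calculated value and counts as a hit.

Lengths are one measure of the change at the saddle point, and electronic structure offers another. Bond orders are Wiberg bond orders in the IAO basis and charges are IAO charges, at B3LYP-D3(BJ)/def2-SVP. The two breaking bonds carry a bond order of 0.60 for C4-C8 at the transition state and a bond order of 0.26 for C9-O7. Within the carbocycle the calculation has a bond order of 1.26 for C4-C6, a bond order of 1.44 for C3-C9 and a bond order of 1.45 for C6-C3. In the departing fragment there is a bond order of 1.51 for O7-C8.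

A further view comes from the atomic motion across the saddle point. C4-C8 makes up 62% of the stretching of the two breaking bonds in the imaginary mode, and C9-O7 makes up 38% of the stretching of the two breaking bonds in the imaginary mode. Along the path the bonds change in one stage, and along the path C9-O7 changes before C4-C8.

The bond orders can also be set against their end points. C4-C8 has covered 36% of the way to its product bond order at the transition state, and C9-O7 has covered 72% of the way to its product bond order. On average the two breaking bonds stand at 54% of their change in bond order. The blind forecast that the transition state would be central holds: the transition state is central.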